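`C/[N+:6]([O-:3])=[CH:1]/C1CC1.C[C:7]#[CH:2]>>C[N:6]1[O:3][CH:2]=[C:7](C)[C@@H:1]1C1CC1`

`CC(=O)/[CH:1]=[N+:6](/C)[O-:3].C[C:7]#[CH:2]>>CC(=O)[C@@H:1]1[N:6](C)[O:3][CH:2]=[C:7]1C`

The pair shown is made of two reactions of a single class: from left to right as drawn, a 1,3-dipolar cycloaddition of a nitrone to an alkyne each time.

The cyclopropyl member and the acetyl member share one molecule of the left-hand side: propyne, with a methyl group on C7 and a hydrogen on C2. The other molecule on that side is in each case a nitrone, in which N6 carries a methyl group and O3 and is joined to C1 by a double bond. N6 bears the positive formal charge and O3 the negative one. The right-hand side is a single neutral molecule, built on a five-membered ring that runs N6, O3, C2, C7, C1 and back to N6. For both members, the right-hand side has two bonds that the left-hand side lacks: C1-C7 and O3-C2. C1-N6 drops to a single bond, and C7-C2 drops to a double bond. The one group that is changed is the substituent on C1: a cyclopropyl group in the cyclopropyl member, and in the acetyl member an acetyl group, joined through its carbonyl carbon. On both sides of each reaction, this group stands directly on C1, an atom whose bonds change.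

Either member's reaction energy is a difference between the separate, relaxed molecules of the two sides: right-hand side less left-hand side; lower means further towards the negative; at 1.0 kcal/mol or less apart, two reaction energies are too close to call; the four reaction energies are computed at B3LYP-D3(BJ)/def2-SVP for the gas phase; structures are not part of the comparison: reactants and products are those of B3LYP-D3(BJ)/def2-SVP, and so are the harmonic frequencies; the conditions behind a free energy are an ideal gas at 1 atm for each molecule, and 298.15 K; two molecules end as one in both reactions: translation and rotation are given up for vibration, a loss of entropy that the free energy counts and the electronic energy does not. The cyclopropyl member's reaction energy in electronic energy amounts to -47.1 kcal/mol, the acetyl member's to -45.8 kcal/mol, so that the cyclopropyl member lies 1.3 kcal/mol lower. The reaction energies in free energy are -30.3 kcal/mol (the cyclopropyl member) and -30.3 kcal/mol (the acetyl member): to the tenth the two values agree, too close to call. On paper, the acetyl member's reaction forwards and the cyclopropyl member's backwards add up to an exchange, whose energy is the acetyl member's reaction energy less the cyclopropyl member's. The shifts from electronic energy to free energy are +16.8 kcal/mol (the cyclopropyl member) and +15.5 kcal/mol (the acetyl member): the difference goes from +1.3 kcal/mol to 0.0 kcal/mol, a change of 1.3 kcal/mol. The count for this class covers 299 pairs built from 305 reactions: 0.5 kcal/mol is the median size of a difference's change, 16.8 kcal/mol that of a reaction energy's shift; in eight pairs out of ten the change is 1.1 kcal/mol or less; a lower member is named in electronic energy in 191 pairs; in free energy that member stays lower in 175, gives way in none, and the call is too close in 16; that count includes this pair. On a further pair from this class, no correction is applied: the difference in electronic energy is taken over in free energy, and eight times out of ten that misses by 1.1 kcal/mol or less; the ranking is kept in 175 of 191 ranked pairs; single reaction energies are shifted at least twice as much, 16.8 kcal/mol against 0.5 kcal/mol in the median; the counts compare one setting with the other and give no verdict on the harmonic treatment. This pair: a change of 1.3 kcal/mol in the difference, outside the 1.1 kcal/mol that covers eight pairs in ten; and a ranking is possible in electronic energy (the cyclopropyl member lower) but not in free energy.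

How often such an estimate holds was counted on some computed cases of the class; for further cases it may hold less often.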